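Before trusting any number, look at what the drawings alone tell. One partner is `Cl[C:9]#[N+:6][O-:3]`: a chain of three reacting atoms, in which C9 carries a chlorine and is triply bonded to N6, and N6 bears a positive formal charge next to the negatively charged O3. The other partner is `COC(=O)[C:4](Br)=[CH2:2]`: an alkene whose C2 is a plain methylene end, while C4 carries both a bromine and a methyl ester group. The product is `COC(=O)[C@:4]1(Br)[O:3][N:6]=[C:9](Cl)[CH2:2]1`, a ring of five atoms in which C4 still holds its bromine and its ester group and is now bonded to O3.

What has to happen can be read off by comparing the two sides. C9-C2 forms and O3-C4 forms, and these are the two new bonds that close the ring. C9-N6 drops to a double bond. C2-C4 drops to a single bond. At the saddle point the reacting atoms form a ring of five atoms, with the ester carbonyl group s-cis to the reacting C2-C4 double bond.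

That leaves open what the drawings do not say. Where do the atoms stand, and what does the energy come to, near the start of the stretch in which the bonds change? How high is the top of the path, and where on the path does it lie? Do the two new bonds change together or one after the other?

Two conventions must be fixed so that the numbers mean something. On the energies, what follows is electronic energy at B3LYP-D3(BJ)/def2-SVP in the gas phase wherever nothing else is named, with each barrier counted from the complex of the two partners. On the bonds, bond orders are Wiberg bond orders in the IAO basis.

Start at the reactant end and look at the two gaps that must close, the one between C9 and the methylene carbon C2 and the one between O3 and the substituted carbon C4: at 3% of the stretch of the path in which the bonds change the electronic energy at B3LYP-D3(BJ)/def2-SVP in the gas phase is 5.7 kcal/mol above the complex of the two partners, with C9-C2 at 2.52 Å (bond order 0.08), O3-C4 at 2.72 Å (0.04).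

The next thing a sceptic asks for is the top itself. The calculation finds a barrier in electronic energy above the complex of the two partners at B3LYP-D3(BJ)/def2-SVP in the gas phase that comes to 8.7 kcal/mol. One method is one opinion, and a second one on the same geometry returns a barrier in electronic energy above the complex of the two partners at ωB97M-V/def2-TZVP//B3LYP-D3(BJ)/def2-SVP in the gas phase that comes to 11.8 kcal/mol. As to its place, the transition state lies at 23% of the stretch of the path in which the bonds change.

Beyond the top, the question is what each of the two new bonds looks like on the way to the ring. Watch again the two distances and their bond orders, and read the energy beside them: at 73% of the stretch of the path in which the bonds change the electronic energy at B3LYP-D3(BJ)/def2-SVP in the gas phase is 21.4 kcal/mol below the complex of the two partners, with C9-C2 at 1.56 Å (bond order 0.94), O3-C4 at 1.96 Å (0.60).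

There remains the matter of sequence, on which the drawings are silent. Each bond has a midpoint of its own on the path: C9-C2 is half changed at 35% of the stretch of the path in which the bonds change, and O3-C4 is half changed at 64% of that stretch. On the sequence itself, along the path C9-C2 changes before O3-C4.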